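The reactant `CCOC(=O)[C:6]1=[C:7](C(=O)OC)[C:1](=[O:5])[C:9](=[O:2])[O:4]1` is a five-membered ring with one oxygen among its members. In the labelled drawing that oxygen is O4, and it joins C6 to C9. C6 carries an ethyl ester group and is double-bonded to C7, which carries a methyl ester group. Next along the ring stands C1, a carbonyl carbon bearing O5, and then C9, a carbonyl carbon bearing O2, which closes the ring back to O4. Two carbonyl groups therefore sit side by side in the ring, with the ring oxygen on one of them.

The step as drawn is `CCOC(=O)[C:6]1=[C:7](C(=O)OC)[C:1](=[O:5])[C:9](=[O:2])[O:4]1>>CCOC(=O)[C:6]([C:7](C(=O)OC)=[C:1]=[O:5])=[O:4].[C-:9]#[O+:2]`. The step drawn here, read from left to right, is a loss of carbon monoxide from a furan-2,3-dione to an alpha-oxoketene.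

Reading across the arrow, C9 departs with O2 as a separate molecule, C9-O2 rises to a triple bond, and O4-C9 and C9-C1 both break. O4 stays on C6, and O4-C6 rises to a double bond. C7-C6 drops to a single bond, while C1-C7 rises to a double bond, leaving C7, C1 and O5 as the ketene unit of the product.

How high is the climb to the saddle point of this change? How far does that height depend on the kind of energy quoted, and how far on the method applied to the same geometries? Where does the path end relative to its start?

Barriers are counted from the reactant at its lowest located minimum; unless something else is named they are given in electronic energy, in the gas phase, at ωB97M-V/def2-TZVP//B3LYP-D3(BJ)/def2-SVP. On this footing the calculation finds a barrier of 22.9 kcal/mol in electronic energy above the reactant at its lowest located minimum at ωB97M-V/def2-TZVP//B3LYP-D3(BJ)/def2-SVP in the gas phase.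

Zero-point energy is the vibrational energy that a molecule retains even in its lowest vibrational state. Once this term enters, the step shows a barrier of 20.3 kcal/mol in electronic energy with zero-point energy above the reactant at its lowest located minimum at ωB97M-V/def2-TZVP//B3LYP-D3(BJ)/def2-SVP in the gas phase. Enthalpy is the next kind of energy, and there the step shows a barrier of 20.9 kcal/mol in enthalpy above the reactant at its lowest located minimum at ωB97M-V/def2-TZVP//B3LYP-D3(BJ)/def2-SVP in the gas phase. Free energy enters with a barrier of 19.5 kcal/mol in free energy (harmonic, 1 atm) above the reactant at its lowest located minimum at ωB97M-V/def2-TZVP//B3LYP-D3(BJ)/def2-SVP in the gas phase. The treatment of the low modes brings a barrier of 19.7 kcal/mol in free energy (low modes after Grimme, 1 atm) above the reactant at its lowest located minimum at ωB97M-V/def2-TZVP//B3LYP-D3(BJ)/def2-SVP in the gas phase. A change of standard state yields a barrier of 19.5 kcal/mol in free energy (harmonic, 1 M) above the reactant at its lowest located minimum at ωB97M-V/def2-TZVP//B3LYP-D3(BJ)/def2-SVP in the gas phase. With the low modes treated as before, the same change yields a barrier of 19.7 kcal/mol in free energy (low modes after Grimme, 1 M) above the reactant at its lowest located minimum at ωB97M-V/def2-TZVP//B3LYP-D3(BJ)/def2-SVP in the gas phase.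

The discussion now returns to bare electronic energy. The geometries stay as they are, and only the method changes. With the saddle point and the minima on both sides kept as optimised at B3LYP-D3(BJ)/def2-SVP, the barrier in electronic energy above the reactant at its lowest located minimum in the gas phase comes to 23.0 kcal/mol at B3LYP-D3(BJ)/def2-SVP, 23.3 kcal/mol at M06-2X/def2-TZVP, 26.7 kcal/mol at PBE0-D3(BJ)/def2-TZVP, 25.1 kcal/mol at ωB97X-D/def2-TZVP and 22.9 kcal/mol at ωB97M-V/def2-TZVP. Each entry can then be set against the level of the geometries themselves. To begin, going from B3LYP-D3(BJ)/def2-SVP to M06-2X/def2-TZVP//B3LYP-D3(BJ)/def2-SVP, in electronic energy in the gas phase, moves the barrier, counted from the reactant at its lowest located minimum, by 0.2 kcal/mol, which counts as about the same. Next, going from B3LYP-D3(BJ)/def2-SVP to PBE0-D3(BJ)/def2-TZVP//B3LYP-D3(BJ)/def2-SVP, in electronic energy in the gas phase, raises the barrier, counted from the reactant at its lowest located minimum, by 3.7 kcal/mol. Finally, going from B3LYP-D3(BJ)/def2-SVP to ωB97X-D/def2-TZVP//B3LYP-D3(BJ)/def2-SVP, in electronic energy in the gas phase, raises the barrier, counted from the reactant at its lowest located minimum, by 2.1 kcal/mol.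

What remains is the far end of the path. The step comes with a reaction energy in electronic energy between the minima at the two ends of the path at B3LYP-D3(BJ)/def2-SVP in the gas phase that comes to 11.7 kcal/mol. The same path shows a reaction energy in electronic energy between the minima at the two ends of the path at ωB97M-V/def2-TZVP//B3LYP-D3(BJ)/def2-SVP in the gas phase that comes to 5.7 kcal/mol.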